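Let us read this step from the drawing, and you start with what sits on or next to the reacting atoms: `CC(=O)/[CH:3]=[N+:9](/C)[CH2-:5].NC(=O)[CH:6]=[CH2:2]>>CC(=O)[C@H:3]1[N:9](C)[CH2:5][C@H:6](C(N)=O)[CH2:2]1`. As drawn, from left to right, this step is a 1,3-dipolar cycloaddition of an azomethine ylide to an alkene. What do you see on the left? The ylide carries an acetyl group on C3 and a methyl group on N9, and C5 is a methylene end. N9 bears the formal positive charge, C5 the formal negative one, and N9 holds a double bond to the carbon with the acetyl group. And the partner? It is acrylamide: its carbamoyl group sits on C6, and C2 is the methylene end of the alkene. What stands on the right? One neutral molecule, a pyrrolidine, whose five-membered ring runs through C3, N9, C5, C6 and C2. Which bonds are new? Two bonds form, C3-C2 and C5-C6. Which are gone? No atom leaves either partner. C2-C6 drops to a single bond, and the carbon-nitrogen double bond of the ylide is a single bond in the product, where N9 carries no formal charge. In the product C3 and C6 are stereocentres, each with one hydrogen, and the drawing fixes the configuration at both. All energies are electronic energies in the gas phase; both levels are run on one set of geometries, from B3LYP-D3(BJ)/def2-SVP; reaction energies are differences between the separate, relaxed molecules of the two sides. At B3LYP-D3(BJ)/def2-SVP this step's reaction energy is -52.3 kcal/mol; at ωB97M-V/def2-TZVP it is -57.3 kcal/mol, a shift of -5.0 kcal/mol. Within the class, over 449 counted steps, the same change of level shifts the reaction energy by -6.9 kcal/mol in the median, by -8.5 kcal/mol to -5.0 kcal/mol in eight of ten; this step, one of those counted, lies at the upper end of that span. For a further step in this class, take 6.9 kcal/mol off its reaction energy at B3LYP-D3(BJ)/def2-SVP to estimate the one at ωB97M-V/def2-TZVP; 1.9 kcal/mol is the margin, as far as that span reaches from the median; what the margin covers is the shift's spread among the counted steps, not the error of either level. Applied to this step, the rule turns -52.3 kcal/mol into -59.2 kcal/mol (less 6.9 kcal/mol), where ωB97M-V/def2-TZVP gives -57.3 kcal/mol; the two values lie 1.9 kcal/mol apart, inside the margin.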